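Take the step as drawn, `FC(F)(F)[C:1]#[N+:10][CH-:4][C:6]1=[C:3]([CH3:9])CCC1>>FC(F)(F)/[CH:1]=[N:10]/[CH:4]=[C:6]1/CCC[C:3]1=[CH2:9]`, and look at what sits on the reacting atoms. C1 carries the trifluoromethyl group and is bonded to N10, which bears the formal positive charge. C4, with the formal negative charge, links N10 to the ring carbon C6. C6 is joined by a double bond to C3, and C3 carries the methyl carbon C9, which holds H9. The ring in the drawing has five members.

As drawn, from left to right, this step is a [1,6] shift of hydrogen from a methyl group, cis to the dipole on the far carbon of the vinyl group, to the nitrile carbon of a C-vinyl nitrile ylide, giving a 2-azatriene.

What has to change? H9-C1 forms and H9-C9 breaks. Around them, C9-C3 rises to a double bond, C6-C4 rises to a double bond, C3-C6 drops to a single bond, and C1-N10 drops from a triple to a double bond.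

How long are the two bonds to H9 at the saddle point? The optimised structure there has lengths of 1.41 Å for H9-C1 and 1.31 Å for H9-C9 at the transition state. For scale, the ends of the path have H9-C9 measuring 1.10 Å at the reactant end of the path and H9-C1 measuring 1.10 Å at the product end of the path.

The charges are IAO charges and the bond orders are of Wiberg's kind, in the IAO basis, at B3LYP-D3(BJ)/def2-SVP. So how far has each bond come? In the calculation, H9-C9 has covered 45% of the way to its product bond order at the transition state, and H9-C1 has covered 44% of the way to its product bond order. At the transition state, H9-C9 and H9-C1 are about equally far along.

And the carbon frame? At the saddle point you find C9-C3 with a bond order of 1.25 at the transition state, C6-C4 with a bond order of 1.27 and C3-C6 with a bond order of 1.49.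

What charge does H9 carry as it crosses? It starts with a charge of 0.14 e on H9 at the reactant end of the path and has a charge of 0.13 e on H9 at the transition state.

Where does this structure lie between reactant and product? The saddle point is central, and along the path the bonds change in one stage.

Now the energies: energies are given in electronic energy at ωB97M-V/def2-TZVP//B3LYP-D3(BJ)/def2-SVP in the gas phase and a barrier is counted from the minimum at the reactant end of the path, unless something else is named. How high is the climb? The calculation gives a barrier of 17.1 kcal/mol at ωB97M-V/def2-TZVP//B3LYP-D3(BJ)/def2-SVP in the gas phase, in electronic energy, above the minimum at the reactant end of the path.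

And where does the step end? The path closes with a -21.3 kcal/mol reaction energy at ωB97M-V/def2-TZVP//B3LYP-D3(BJ)/def2-SVP in the gas phase, in electronic energy, between the minima at the two ends of the path.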